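Start with who sits where in `CC(C)(C)[S@:7](=O)[O:6][CH2:2][C:3](CC#N)=[CH2:4]>>CC(C)(C)[S:7](=O)([CH2:4][C:3](CC#N)=[CH2:2])=[O:6]`. On the left, S7 carries a tert-butyl group, a doubly bonded oxygen and O6. O6 is joined to the methylene carbon C2, and C2 is attached to C3. C3 also carries a methylene arm ending in the cyano group, and its double bond runs out to the terminal methylene C4. On the right, S7 holds two doubly bonded oxygens and the tert-butyl group, and its fourth link goes to C4. The cyano arm has stayed put on C3, and the terminal methylene of the double bond is now C2.

Reading across, C4-S7 forms and C2-O6 breaks. C4-C3 drops to a single bond, C3-C2 rises to a double bond and O6-S7 rises to a double bond. S7, O6, C2, C3 and C4 make up the ring of five atoms that the reacting atoms form at the transition state. As drawn, from left to right, this step is a [2,3] rearrangement of an allyl sulfinate to an allyl sulfone.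

When someone quotes me the barrier for a step like this, I have plain questions. How high is it? From which point is it counted? How far does the figure move between levels of theory? And where does the step end up in energy?

Before any figure, the ground rules: unless something else is named, an energy here is an electronic energy at ωB97M-V/def2-TZVP on geometries from B3LYP-D3(BJ)/def2-SVP in the gas phase and a barrier is counted from the reactant at its lowest located minimum. The saddle point carries a 37.4 kcal/mol barrier above the reactant at its lowest located minimum, in electronic energy at ωB97M-V/def2-TZVP//B3LYP-D3(BJ)/def2-SVP in the gas phase.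

A count can also begin elsewhere. The path starts from a minimum of its own, and counting from that point, the calculation finds a 37.4 kcal/mol barrier above the minimum at the reactant end of the path, in electronic energy at ωB97M-V/def2-TZVP//B3LYP-D3(BJ)/def2-SVP in the gas phase.

Now keep the geometries and change the method for the energy. On the geometries optimised at B3LYP-D3(BJ)/def2-SVP, the saddle point's and those of the minima on both sides, the barrier in electronic energy above the reactant at its lowest located minimum in the gas phase comes to 36.3 kcal/mol at B3LYP-D3(BJ)/def2-SVP, 42.5 kcal/mol at M06-2X/6-311+G(d,p), 31.4 kcal/mol at PBE0-D3(BJ)/def2-TZVP, 40.0 kcal/mol at ωB97X-D/6-311+G(d,p) and 37.4 kcal/mol at ωB97M-V/def2-TZVP. Each of those figures can be set against the level that produced the geometries, so take the shifts one at a time. From B3LYP-D3(BJ)/def2-SVP to M06-2X/6-311+G(d,p)//B3LYP-D3(BJ)/def2-SVP the barrier, counted from the reactant at its lowest located minimum, rises by 6.2 kcal/mol; both barriers are in electronic energy in the gas phase. Next, from B3LYP-D3(BJ)/def2-SVP to ωB97X-D/6-311+G(d,p)//B3LYP-D3(BJ)/def2-SVP the barrier, counted from the reactant at its lowest located minimum, rises by 3.7 kcal/mol; both barriers are in electronic energy in the gas phase. Last, from B3LYP-D3(BJ)/def2-SVP to PBE0-D3(BJ)/def2-TZVP//B3LYP-D3(BJ)/def2-SVP the barrier, counted from the reactant at its lowest located minimum, falls by 4.9 kcal/mol; both barriers are in electronic energy in the gas phase.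

That leaves where the step leads, the sulfone end of the path. The step has a reaction energy that comes to 3.9 kcal/mol between the minima at the two ends of the path, in electronic energy at B3LYP-D3(BJ)/def2-SVP in the gas phase. The calculation finds a reaction energy that comes to -10.3 kcal/mol between the minima at the two ends of the path, in electronic energy at ωB97M-V/def2-TZVP//B3LYP-D3(BJ)/def2-SVP in the gas phase.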